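`C[C@H:3](c1ccccc1)[CH2:2][O:6][CH:5]=[O:4]>>C[C:3](c1ccccc1)=[CH2:2].[O:6]=[CH:5][OH:4]`

`C[C@@H:3](c1ccc([N+](=O)[O-])cc1)[CH2:2][O:6][CH:5]=[O:4]>>C[C:3](c1ccc([N+](=O)[O-])cc1)=[CH2:2].[O:6]=[CH:5][OH:4]`

As drawn, from left to right, either reaction is an ester pyrolysis (syn elimination of an acid from a carboxylic or carbonic ester).

One change between the two: the group on C3 is a phenyl ring in the phenyl member and a 4-nitrophenyl ring in the 4-nitrophenyl member. C3 is a reacting atom, and the ring sits directly on it in both. The nitro group stands further off, on the ring carbon opposite the one bonded to C3.

Each reactant is a formate ester. C2 is a methylene carbon bonded to C3 and to O6. O6 is bonded to the formyl carbon C5, which carries the double-bonded O4 and its own hydrogen. Besides C2, the ring and H3, C3 carries a methyl group.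

Bond changes, the same for both members: H3-O4 forms, H3-C3 breaks and C2-O6 breaks. H3 passes from C3 to the carbonyl oxygen O4. C3-C2 rises to a double bond, O6-C5 rises to a double bond, and C5-O4 drops to a single bond. At the transition state the reacting atoms C3, C2, O6, C5, O4 and H3 form a ring of six atoms.

Two products in each reaction. One is formic acid, with O6 as its carbonyl oxygen and O4 as the hydroxyl oxygen bearing H3. The other is an alkene with C2 as its methylene end and C3 bearing the methyl group and the aryl ring.

Both kinds of energy are computed on one set of geometries, optimised at B3LYP-D3(BJ)/def2-SVP, with the harmonic frequencies from there; either member's barrier starts from the reactant at its lowest located minimum; two barriers that lie 1.0 kcal/mol or less apart count as too close to call; the barriers are given at B3LYP-D3(BJ)/def2-SVP, in the gas phase, all of them; the zero-point-corrected energy is the electronic energy plus the zero-point energy of the harmonic vibrations.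

In electronic energy the barrier is 47.1 kcal/mol for the phenyl member and 45.9 kcal/mol for the 4-nitrophenyl member: the 4-nitrophenyl member has the lower barrier, by 1.2 kcal/mol.

In the zero-point-corrected energy the calculation gives 42.6 kcal/mol for the phenyl member and 41.4 kcal/mol for the 4-nitrophenyl member; the 4-nitrophenyl member's is the lower by 1.2 kcal/mol.

The phenyl member's barrier moves by -4.5 kcal/mol from electronic energy to the zero-point-corrected energy, the 4-nitrophenyl member's by -4.5 kcal/mol; the gap, the 4-nitrophenyl member's barrier less the phenyl member's, stays at -1.2 kcal/mol: unchanged to the tenth.

Among 204 counted pairs that 220 reactions of the class form, the same change of the kind of energy moves a barrier by 4.5 kcal/mol in the median and a pair's gap by 0.2 kcal/mol, sizes without sign; eight of ten gaps move by 0.5 kcal/mol or less; of the 146 pairs with a called gap in electronic energy the order is the same in the zero-point-corrected energy for 142, the other way round for none and too close to call for 4; this pair is one of those counted.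

Where a further pair of the class comes in, the estimate of the gap in the zero-point-corrected energy is the gap in electronic energy, to within 0.5 kcal/mol in eight cases of ten; a single barrier is another matter: its median move, 4.5 kcal/mol, is at least twice the gap's, 0.2 kcal/mol; these numbers leave aside how near the harmonic treatment comes to the truth.

With 0.0 kcal/mol, the move of this pair's gap lies within the allowance of 0.5 kcal/mol; the pair's order holds: the 4-nitrophenyl member has the lower barrier in electronic energy and in the zero-point-corrected energy.

How often such an estimate holds was counted on some computed cases of the class; for further cases it may hold less often.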